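The bonds to be made and unmade are read from the labelled reaction `[OH+]=C([CH:6]=[CH2:2])/[CH:7]=[CH:9]/F>>OC1=[CH:7][C@H:9](F)[CH2:2][CH+:6]1`: C2-C9 forms, and C2-C6 and C7-C9 each drop to a single bond. As drawn, from left to right, this step is a Nazarov cyclisation. The reactant `[CH2:2]=[CH:6]C(=[OH+])/[CH:7]=[CH:9]/F` is a cation built around one unlabelled central carbon. That carbon holds a protonated carbonyl oxygen, drawn with a double bond to the central carbon and with the formal positive charge, and it holds two alkenyl arms. One arm is a vinyl group: C6 is attached to the central carbon, and C2 is its methylene end. In the other arm, C7 is attached to the central carbon, and C9 is the end of the arm. C6 and C7 each bear one hydrogen. C2 bears two hydrogens and no other group, whereas C9 bears one hydrogen and the fluorine atom. The fluorine therefore stands directly on one of the two carbons of the new bond, and the carbon at the other end of that bond is an unsubstituted methylene end. In the reactant, C2 and C9 are linked through C6, the central carbon and C7, so a bond between them closes a ring. The product `OC1=[CH:7][C@H:9](F)[CH2:2][CH+:6]1` is also a cation, and it contains a five-membered carbocycle. Its ring runs from the central carbon through C7, C9, C2 and C6 and back to the central carbon. The central carbon now bears a hydroxyl group through a single bond to oxygen, and it has a double bond to C7. The formal positive charge stands on C6, which bears one hydrogen and is attached to the central carbon and to C2. C2 is a ring methylene group between C6 and C9. C9 is a saturated ring carbon bearing hydrogen and fluorine, and it is drawn as a stereocentre with a defined configuration. The product is an isomer of the reactant: every hydrogen stays on the atom that carries it at the start, and the fluorine stays on C9. Counted from the minimum at the reactant end of the path, the energies are electronic, at B3LYP-D3(BJ)/def2-SVP in the gas phase; how far a bond has come is measured by the share made of its change in Wiberg bond order from end to end of the path. 20.5 kcal/mol is the barrier, +9.2 kcal/mol the reaction energy. The saddle point in numbers: C2-C9 2.01 Å (bond order 0.47). There the forming bond has come 48% of its way; in its class, 34 steps computed alike, the median is 45% and eight of ten lie between 36% and 51%: this step lies inside that span. These steps split at their median reaction energy, -2.8 kcal/mol: the half with the lower reaction energies has its saddle points at a median of 38%, the other half at 48%: in this class the bonds have come less far at the saddle points of the steps with the lower reaction energies; this step is of the half with the higher reaction energies. Three classes, computed alike and ordered by their median reaction energies, each with that median and, behind it, the median of how far the bonds have come at its saddle points: 123 steps of the kind a 1,3-dipolar cycloaddition of an azomethine ylide to an alkyne: -67.2 kcal/mol, 21%; 54 steps of the kind a ring closure of an alpha-diazoimine to a 1,2,3-triazole: -22.4 kcal/mol, 20%; this step's own class, 34 steps: -2.8 kcal/mol, 45%.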